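What can I read off this ketene and this alkyne, and what margin do I keep on the barrier of a further step of the class?

Start with the groups on the reacting atoms in `C[C:9](C)=[C:3]=O.CC[C:7]#[C:6]C>>CC[C:7]1=[C:6](C)[C:3](=O)[C:9]1(C)C`: two methyl groups sit on C9 of the ketene, C3 next to it carries its oxygen, and the alkyne has an ethyl group on C7 and a methyl group on C6. The step drawn here, read from left to right, is a [2+2] cycloaddition of a ketene with an alkyne to a cyclobutenone.

In the ketene, C9 is double-bonded to C3, and C3 is double-bonded to oxygen. In the alkyne, C6 and C7 share a triple bond, and neither bears a hydrogen. Two bonds form, each between one ketene carbon and one alkyne carbon. C9-C7 joins the dimethyl carbon to the ethyl-bearing carbon, and C3-C6 joins the carbonyl carbon to the methyl-bearing carbon. C9-C3 drops to a single bond, and C6-C7 drops to a double bond. The product `CC[C:7]1=[C:6](C)[C:3](=O)[C:9]1(C)C` is a four-membered ring in which the ketone carbon C3 stands between C6 and C9.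

One level serves throughout, B3LYP-D3(BJ)/def2-SVP, and the energies are electronic; the geometries are those optimised in the gas phase, and a solvent model enters by single-point energies on them; the zero of every barrier is the separated molecules. This step's barrier is 16.9 kcal/mol in the gas phase and 14.1 kcal/mol in a conductor-like polarizable continuum model of acetonitrile: a change of -2.8 kcal/mol. Among the steps counted for the class, 80 in all, the barrier shifts by a median of -1.7 kcal/mol, in eight of ten steps by -3.2 kcal/mol to -0.4 kcal/mol; this step, itself counted, lies within that span. When a further step of the class is taken up, the barrier in the conductor-like model of acetonitrile is estimated as the one in the gas phase less 1.7 kcal/mol, plus or minus 1.5 kcal/mol (so far does the span reach from its median); the margin speaks of the shift alone and leaves open whether the continuum model is right; at 1.5 kcal/mol the margin is over half of the median's 1.7 kcal/mol: the rule says which way the barrier shifts rather than how far. Taking this step as the case, 16.9 kcal/mol less 1.7 kcal/mol is 15.2 kcal/mol, while the conductor-like model of acetonitrile gives 14.1 kcal/mol; the gap, 1.1 kcal/mol, lies inside the margin; without the 1.7 kcal/mol of the rule the gap is 2.8 kcal/mol.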